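`N#Cc1ccc([C:3](/[CH:8]=[CH:1]\[CH:4]=[CH2:9])=[CH2:6])cc1`

One bond has to be made: C9-C6 forms, joining the two methylene ends of the chain. I write the starting material down, `N#Cc1ccc([C:3](/[CH:8]=[CH:1]\[CH:4]=[CH2:9])=[CH2:6])cc1`, and walk along it. C6 is doubly bonded to C3. C3 carries the cyanophenyl ring and is singly bonded to C8. C8 is doubly bonded to C1, C1 is singly bonded to C4, and C4 is doubly bonded to C9. Six carbons in a row, three double bonds, two open ends.

Now the product, `N#Cc1ccc([C:3]2=[CH:8][CH:1]=[CH:4][CH2:9][CH2:6]2)cc1`. C9 and C6 are joined, so a six-membered ring has closed. The double bonds have all moved by one place. C9-C4 drops to a single bond. C1-C8 drops to a single bond. C3-C6 drops to a single bond. C4-C1 rises to a double bond. C8-C3 rises to a double bond. Nothing is broken outright. The cyanophenyl ring and the cyano group are drawn the same on both sides, and I leave them alone.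

My questions are these. How long is C9-C6 at the start of the stretch in which the bonds change, and what does the energy stand at there? Where on the path does the transition state lie? How high is it? How does the new bond look once the top is passed?

I need conventions before any number. For the energies: what follows is electronic energy at B3LYP-D3(BJ)/def2-SVP in the gas phase wherever nothing else is named, with each barrier counted from the minimum at the reactant end of the path. For the bonds: the bond orders are of Wiberg's kind, in the IAO basis and the charges are IAO charges.

I begin at the reactant end and look at the gap between the two methylene carbons. In the calculation, 2% into the stretch of the path in which the bonds change, the electronic energy at B3LYP-D3(BJ)/def2-SVP in the gas phase stands at 6.7 kcal/mol above the minimum at the reactant end of the path; C9-C6 is 2.83 Å long (bond order 0.06).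

Next I want the top of the path. Where is it? I find that the transition state comes at 50% of the stretch of the path in which the bonds change. On the same matter, judged by how far the bond changes have come, the transition state is central. As for the shape of the profile, the path has a single stage.

Then the new bond itself. Where along the way does it cross its midpoint? By the computed bond orders, C9-C6 reaches half of its change at 55% of the stretch of the path in which the bonds change.

Now the height. The path's own top gives a barrier of 18.5 kcal/mol in electronic energy above the minimum at the reactant end of the path at B3LYP-D3(BJ)/def2-SVP in the gas phase. A single-point energy on the same geometries gives a barrier of 23.1 kcal/mol in electronic energy above the minimum at the reactant end of the path at ωB97M-V/def2-TZVP//B3LYP-D3(BJ)/def2-SVP in the gas phase.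

What is left is the product side. I keep my eye on the same pair of carbons, C9 and C6, and on the energy. Beyond the top, 76% into the stretch of the path in which the bonds change, the electronic energy at B3LYP-D3(BJ)/def2-SVP in the gas phase stands at 7.9 kcal/mol above the minimum at the reactant end of the path; C9-C6 is 1.95 Å long (bond order 0.81).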